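An acetyl group on oxygen and a pyridine ring on nitrogen stand at the two ends of the reactant in `C[C:5](=O)[O:4]/[C:8](C)=[CH:3]\[C:2](C)=[N:6]\c1ccncc1>>C[C:5](=O)[N:6](c1ccncc1)/[C:2](C)=[CH:3]\[C:8](C)=[O:4]`. As drawn, from left to right, this step is a 1,5-shift of an acyl group from oxygen to nitrogen. The reacting atoms of the reactant `C[C:5](=O)[O:4]/[C:8](C)=[CH:3]\[C:2](C)=[N:6]\c1ccncc1` run as an open chain from O4 through C8, C3 and C2 to N6, with the acetyl carbon C5 attached to O4. C5 bears a methyl group and a carbonyl oxygen beside its bond to O4. O4 is the ester oxygen of an enol ester, and its other neighbour, C8, bears a methyl group and is double-bonded to C3. C3 carries one hydrogen and links C8 to C2. C2 bears a second methyl group and is double-bonded to N6, the nitrogen of an imine. The one further substituent on N6 is the pyridine ring, bonded through the ring carbon opposite the ring nitrogen. The ring is drawn alike on both sides of the reaction, and its nitrogen is outside the set of reacting atoms. The acetyl carbon C5 changes partner: the N6-C5 bond forms and the O4-C5 bond breaks. In the same step, C2-C3 rises to a double bond and N6-C2 drops to a single bond, while C3-C8 drops to a single bond and C8-O4 rises to a double bond. In the product `C[C:8](=[O:4])/[CH:3]=[C:2](/C)[N:6]([C:5](C)=O)c1ccncc1`, N6 is an amide nitrogen bearing the acetyl group, the pyridine ring and C2, and O4 is the carbonyl oxygen of a ketone at C8. Both barriers are electronic energies in the gas phase, counted from the reactant at its lowest located minimum, on geometries from B3LYP-D3(BJ)/def2-SVP. From B3LYP-D3(BJ)/def2-SVP to ωB97M-V/def2-TZVP this step's barrier goes from 8.5 kcal/mol to 10.4 kcal/mol: by +1.9 kcal/mol. Over 64 steps of the class, computed alike, that change has a median of +2.3 kcal/mol; its middle eight tenths run from +1.1 kcal/mol to +3.1 kcal/mol: this step lies inside that span. The barrier at B3LYP-D3(BJ)/def2-SVP with the class's median added came within 1.2 kcal/mol of the barrier at ωB97M-V/def2-TZVP in eight of ten or more of these steps: allow for as much on a next step of the class. For this step too the sum came within the allowance: 10.8 kcal/mol, 0.4 kcal/mol from its barrier at ωB97M-V/def2-TZVP.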